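Four bonds change in the reaction `CO[C:3]1=[C:5](OC)[C@@H:2](Oc2ccccc2)[C:6]1=O>>CO[C:3](/[C:5](OC)=[CH:2]\Oc1ccccc1)=[C:6]=O`: C6-C2, C6-C3, C5-C2 and C3-C5. C6-C2 breaks; it is the one bond lost, and no new bond forms anywhere in the step. The other three bonds stay between the same atoms and change their order only. The reactant `CO[C:3]1=[C:5](OC)[C@@H:2](Oc2ccccc2)[C:6]1=O` is a four-membered carbon ring with a ketone group in it. C6 is the carbonyl carbon, bonded to C3 and to C2 within the ring. C3 and C5 carry one methoxy group each and are joined by the ring's double bond. C2 is the saturated ring carbon, a stereocentre bearing one hydrogen and a phenoxy group. Breaking C6-C2 opens the ring and leaves the four carbons as a chain running C6, C3, C5, C2. At one end of that chain C6 still bears its oxygen, and C6-C3 rises to a double bond, which gives the ketene unit of the product. C3-C5 drops to a single bond, so the two carbons that carry the methoxy groups are no longer joined by a double bond. C5-C2 rises to a double bond, which turns C2 from a saturated carbon into an alkene carbon. Every substituent stays on its carbon: no methoxy group, phenoxy group or hydrogen passes from one atom to another. The product `CO[C:3](=[C:6]=O)/[C:5](=[CH:2]\Oc1ccccc1)OC` is an isomer of the reactant, a ketene with an alkenyl group on C3. As drawn, C3 and the phenoxy group stand on the same side of C5-C2, and C2 is no longer a stereocentre.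

Each number in a solvent rests on single points at the gas-phase geometries, in electronic energy at B3LYP-D3(BJ)/def2-SVP, and is set against the gas phase; the barrier is counted from the minimum at the reactant end of the path; up to 0.5 kcal/mol counts as about the same. For this ring opening the calculation gives a barrier of 35.4 kcal/mol in the gas phase. With the conductor-like model, acetonitrile raises the barrier by 1.0 kcal/mol; toluene raises it by 0.6 kcal/mol. With SMD, acetonitrile raises the barrier by 1.3 kcal/mol; toluene raises it by 1.0 kcal/mol. For each solvent the two continuum models, the conductor-like one and SMD, give barriers within 0.5 kcal/mol of each other. The charges are IAO charges. The labelled atoms are C2, C3, C5 and C6, the ring carbons of the reactant as drawn: C6-C2 breaks, C6-C3 and C5-C2 each rise to a double bond, and C3-C5 drops to a single bond. The labelled atoms bear about as much charge, whatever its sign, at the transition state as at the reactant end of the path. Take 100 steps computed alike whose labelled atoms bear about as much charge, signs aside, at the transition state: acetonitrile in the conductor-like model lowers the barrier in 46 of them, leaves it about the same in 36 and raises it in 18; this step is among the 18 with the higher barrier; in SMD acetonitrile raises this step's barrier.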